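`CS[C:8](=[S:9])[O:3][CH2:1]/[CH:2]=[CH:6]/c1ccc(Br)cc1`

How does the carbon chain in this compound get from oxygen to sulfur, and what happens to the bonds on the way?

Let us begin with the ring of atoms in which the bonds change. It has six members: S9, C8, O3, C1, C2 and C6, the reacting atoms in that sequence. Here is the reaction as drawn, with those labels on the atoms: `CS[C:8](=[S:9])[O:3][CH2:1]/[CH:2]=[CH:6]/c1ccc(Br)cc1>>CS[C:8]([S:9][C@H:6](c1ccc(Br)cc1)[CH:2]=[CH2:1])=[O:3]`.

As drawn, from left to right, this step is a [3,3] rearrangement of an O-allylic thiono compound to the S-allylic thiolo compound, drawn as one step.

Read the left side with me. C8 carries the methylsulfanyl group, a double bond to S9 and a single bond to O3. O3 is joined to C1, a methylene carbon. C1 is joined to C2, and C2 has a double bond to C6, which carries the bromophenyl ring. Now read the right side. S9 is joined to C6, and C6 carries a hydrogen, the bromophenyl ring, C2 and S9. C1 and C2 now share the double bond, and C8 has a double bond to O3. So in the drawing S9-C6 forms and O3-C1 breaks. Alongside them, C8-O3 rises to a double bond, C1-C2 rises to a double bond, S9-C8 drops to a single bond and C2-C6 drops to a single bond.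

The two bonds to keep an eye on are S9-C6 and O3-C1, the one that forms and the one that breaks. What is open about them I will ask as we reach it. One convention for the walk along the path: unless something else is named, an energy here is an electronic energy at B3LYP-D3(BJ)/def2-SVP in the gas phase and a barrier is counted from the minimum at the reactant end of the path. The bond orders are of Wiberg's kind, in the IAO basis.

Now look at S9-C6 and O3-C1. The point at 1% of the stretch of the path in which the bonds change has an electronic energy at B3LYP-D3(BJ)/def2-SVP in the gas phase of 12.9 kcal/mol above the minimum at the reactant end of the path, with 2.91 Å for S9-C6 (bond order 0.04), 1.52 Å for O3-C1 (0.82).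

Do these two bonds change together or one after the other? Along the path O3-C1 changes before S9-C6. For each bond by itself, O3-C1 has made half of its change by 25% of the stretch of the path in which the bonds change, and S9-C6 has made half of its change by 58% of that stretch. Along the path the bonds change in one stage.

Where does the transition state lie? The transition state comes at 34% of the stretch of the path in which the bonds change. How far have the two bonds got by then? The two forming and breaking bonds have made 46% of their change in bond order at the transition state, on average: by that measure (under 40% early, over 60% late) it is central; where it lies on the way, in per cent of the stretch, is another measure.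

The climb to this saddle point comes out as a barrier of 23.5 kcal/mol at B3LYP-D3(BJ)/def2-SVP in the gas phase, in electronic energy, above the minimum at the reactant end of the path. Beside it stands a barrier of 29.9 kcal/mol at ωB97M-V/def2-TZVP//B3LYP-D3(BJ)/def2-SVP in the gas phase, in electronic energy, above the minimum at the reactant end of the path. At the saddle point the six ring atoms lie roughly as in the boat form of cyclohexane. There, look again at S9-C6 and O3-C1. The point at 34% of the stretch of the path in which the bonds change has an electronic energy at B3LYP-D3(BJ)/def2-SVP in the gas phase of 23.5 kcal/mol above the minimum at the reactant end of the path, with 2.73 Å for S9-C6 (bond order 0.24), 2.06 Å for O3-C1 (0.30).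

At 34% of that stretch the path is not yet at its end: the energy there lies 27.3 kcal/mol above the minimum at the product end of the path. The step comes with a -3.8 kcal/mol reaction energy at B3LYP-D3(BJ)/def2-SVP in the gas phase, in electronic energy, between the minima at the two ends of the path.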